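`C[C:7]1=[CH:5][S:8][C@H:4]1C1CC1`

Notes to self, ring opening on the sulfur four-ring.

Start with the drawing. The ring atoms are C4, C5, C7 and S8, a four-membered ring with one sulfur and three carbons. C4 is the saturated ring carbon: it carries a cyclopropyl group and one hydrogen, and it is bonded to S8 and C7. C7 carries a methyl group and is double-bonded to C5. C5 carries one hydrogen and is bonded to S8.

The step as drawn: `C[C:7]1=[CH:5][S:8][C@H:4]1C1CC1>>C/[C:7]([CH:5]=[S:8])=[CH:4]\C1CC1`.

The step drawn here, read from left to right, is a four-electron ring opening of a 2H-thiete.

Reading across the arrow, S8-C4 breaks. S8-C5 rises to a double bond, C7-C4 rises to a double bond, and C5-C7 drops to a single bond. On the product side the four-membered ring is gone, C7 carries its methyl group, and C4 carries its cyclopropyl group and its hydrogen.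

Things to pin down for this saddle point. How high is the barrier? From which point on the energy profile is it counted? How far does the number move when the energy is taken at another level on the same structures? And where does the step end up in energy?

What follows is electronic energy at ωB97M-V/def2-TZVP on geometries from B3LYP-D3(BJ)/def2-SVP in the gas phase, with each barrier counted from the reactant at its lowest located minimum, wherever nothing else is named.

On that count, this step has a barrier that comes to 25.6 kcal/mol above the reactant at its lowest located minimum, in electronic energy at ωB97M-V/def2-TZVP//B3LYP-D3(BJ)/def2-SVP in the gas phase.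

A second zero is available: the minimum that the path itself reaches on the reactant side. Counted from there, the same saddle point has a barrier that comes to 25.5 kcal/mol above the minimum at the reactant end of the path, in electronic energy at ωB97M-V/def2-TZVP//B3LYP-D3(BJ)/def2-SVP in the gas phase.

Now the level of theory, with the structures left alone. Keeping the structures of the saddle point and of the minima on both sides as B3LYP-D3(BJ)/def2-SVP gave them, the barrier in electronic energy above the reactant at its lowest located minimum in the gas phase is 19.5 kcal/mol at B3LYP-D3(BJ)/def2-SVP, 17.9 kcal/mol at B3LYP/6-31G(d), 25.5 kcal/mol at ωB97X-D/def2-SVP, 25.4 kcal/mol at ωB97X-D/def2-TZVP and 25.6 kcal/mol at ωB97M-V/def2-TZVP.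

Next, each shift against the level that made the geometries, one at a time. For the first of the three, with B3LYP-D3(BJ)/def2-SVP as the reference, B3LYP/6-31G(d)//B3LYP-D3(BJ)/def2-SVP gives a barrier, counted from the reactant at its lowest located minimum, that is 1.6 kcal/mol lower, in electronic energy in the gas phase. For the second, with B3LYP-D3(BJ)/def2-SVP as the reference, ωB97X-D/def2-SVP//B3LYP-D3(BJ)/def2-SVP gives a barrier, counted from the reactant at its lowest located minimum, that is 6.0 kcal/mol higher, in electronic energy in the gas phase. For the third, with B3LYP-D3(BJ)/def2-SVP as the reference, ωB97X-D/def2-TZVP//B3LYP-D3(BJ)/def2-SVP gives a barrier, counted from the reactant at its lowest located minimum, that is 5.9 kcal/mol higher, in electronic energy in the gas phase.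

Last item: where the step leads.

The step shows a -7.3 kcal/mol reaction energy between the minima at the two ends of the path, in electronic energy at B3LYP-D3(BJ)/def2-SVP in the gas phase.

The step also shows a -1.1 kcal/mol reaction energy between the minima at the two ends of the path, in electronic energy at ωB97M-V/def2-TZVP//B3LYP-D3(BJ)/def2-SVP in the gas phase.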